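Note to self, drawing first: `C[C:6](=[O:1])/[CH:5]=[CH:2]/Cl.C[CH:9]=[CH2:4]>>C[C:6]1=[CH:5][C@H:2](Cl)[C@H:9](C)[CH2:4][O:1]1`. On the left, C2 carries the chlorine and is double-bonded to C5. C6 carries a methyl group and the carbonyl oxygen O1. In the alkene, C9 carries a methyl group and C4 is a bare methylene end.

The step drawn here, read from left to right, is a hetero-Diels-Alder reaction of a heterodiene with an alkene.

C2-C9 and O1-C4 are the two bonds that form. C5-C6 rises to a double bond, while C2-C5, C6-O1 and C9-C4 each drop to a single bond. The product is a six-membered ring with an oxygen in it.

For the climb, the forecaster reasoned that the alkene was only weakly nucleophilic. It expected the demand of the electrophilic end C2 to be poorly met. The forecaster thought that joining C4 to O1 and C9 to C2 would keep the more nucleophilic alkene terminus away from C2. It thought the methyl on C9 and the chlorine on C2 would get in each other's way at one forming bond.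

For the overall energy, the forecaster reasoned that two pi bonds would be traded for two sigma bonds. It expected some enone conjugation to be lost and an enol ether to be gained. The forecaster judged that this step would run downhill and that it would release less than an all-carbon counterpart would.

How high is the saddle point? The level is ωB97M-V/def2-TZVP//B3LYP-D3(BJ)/def2-SVP in the gas phase, the energies are given in electronic energy and a barrier is counted from the separated molecules, unless something else is named. The calculation gives a 26.5 kcal/mol barrier in electronic energy above the separated molecules at ωB97M-V/def2-TZVP//B3LYP-D3(BJ)/def2-SVP in the gas phase. The blind forecast of 30.0 kcal/mol for the barrier in electronic energy above the separated molecules at ωB97M-V/def2-TZVP//B3LYP-D3(BJ)/def2-SVP in the gas phase proved 3.5 kcal/mol too high.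

Same structures, other levels. The barrier in electronic energy above the separated molecules in the gas phase, always with the saddle point and the minima on both sides as optimised at B3LYP-D3(BJ)/def2-SVP, comes to 19.4 kcal/mol at B3LYP-D3(BJ)/def2-SVP, 18.9 kcal/mol at B3LYP-D3(BJ)/6-31G(d), 22.5 kcal/mol at M06-2X/6-31G(d), 25.9 kcal/mol at M06-2X/def2-TZVP and 26.5 kcal/mol at ωB97M-V/def2-TZVP. Taking the changes one at a time, in electronic energy in the gas phase, the change from B3LYP-D3(BJ)/def2-SVP to B3LYP-D3(BJ)/6-31G(d)//B3LYP-D3(BJ)/def2-SVP moves the barrier, counted from the separated molecules, by 0.5 kcal/mol: the two values count as about the same. Next, in electronic energy in the gas phase, the change from B3LYP-D3(BJ)/def2-SVP to M06-2X/6-31G(d)//B3LYP-D3(BJ)/def2-SVP raises the barrier, counted from the separated molecules, by 3.1 kcal/mol. And the third change: in electronic energy in the gas phase, the change from B3LYP-D3(BJ)/def2-SVP to M06-2X/def2-TZVP//B3LYP-D3(BJ)/def2-SVP raises the barrier, counted from the separated molecules, by 6.5 kcal/mol.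

Where does the step lead? The path ends with a reaction energy of -27.1 kcal/mol in electronic energy between the minima at the two ends of the path at ωB97M-V/def2-TZVP//B3LYP-D3(BJ)/def2-SVP in the gas phase. The geometry's own level has a reaction energy of -25.6 kcal/mol in electronic energy between the minima at the two ends of the path at B3LYP-D3(BJ)/def2-SVP in the gas phase. The two sides, taken apart, show a reaction energy of -32.5 kcal/mol in electronic energy between the separate, relaxed molecules of the two sides at ωB97M-V/def2-TZVP//B3LYP-D3(BJ)/def2-SVP in the gas phase. The blind forecast of -20.0 kcal/mol for the reaction energy in electronic energy between the separate, relaxed molecules of the two sides at ωB97M-V/def2-TZVP//B3LYP-D3(BJ)/def2-SVP in the gas phase proved 12.5 kcal/mol too high.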